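The forecaster saw two drawn structures, the list of bonds that change, and the method that was to be applied. It saw no geometry of the saddle point, no energy and no frequency. The reactant `C[C@@H]1[C@H](O)[C@@H:3]1[OH:7]` is a three-membered carbon ring that carries a methyl group on one carbon and a hydroxyl group on each of the other two. The products are the ring ketone `C[C@H]1C(=O)[C@H]1O` and the hydrogen molecule `[H][H]`.

What has to happen at the reacting atoms? C3 bears both the hydrogen H3 and the oxygen O7, and O7 bears H7. C3-H3 breaks and O7-H7 breaks, while H3-H7 forms. The bond C3-O7, drawn single in the reactant, rises to a double bond. The reacting atoms C3, H3, H7 and O7 close a ring of four atoms at the transition state.

How high a climb did the forecaster foresee? The forecaster reasoned that nothing assists the transfer of the two hydrogens. It reasoned that the new bond between them could form only once the two old bonds were already stretched, so a costly passage should result. The forecaster argued that a trigonal carbon inside a three-membered ring would add to the cost. It thought that a part of this cost would be felt already at the saddle point. The forecaster judged that the neighbouring hydroxyl group might ease the passage slightly and that the methyl group would be too remote to count. The barrier was expected to lie somewhat above that of an open-chain alcohol.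

Where on the path was the saddle point expected? The forecaster reasoned that the step would cost energy and that the burden of the product would build along the way, so the transition state should come late. Both breaking bonds were expected to be stretched substantially. The forecaster mistook the bond from carbon to hydrogen for the stiffer one (an O-H bond is in fact stiffer than a C-H bond) and thought that it should therefore be stretched further than the bond from oxygen to hydrogen.

Now the geometry. The optimised reactant has C3-H3 measuring 1.10 Å at the reactant end of the path and O7-H7 measuring 0.97 Å. At the saddle point the calculation finds C3-H3 measuring 1.42 Å at the transition state. The forecast of 1.55 Å for C3-H3 is 0.13 Å longer than the calculated value and counts as a hit.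

The second breaking bond comes next. The same structure shows O7-H7 measuring 1.46 Å. For this bond, the forecast of 1.35 Å for O7-H7 is 0.11 Å shorter than the calculated value and counts as a hit. The forecast that C3-H3 would be stretched further than O7-H7 does not hold, however: O7-H7 has lengthened more.

The new bond completes the four-membered arrangement, with H3-H7 measuring 0.97 Å against H3-H7 measuring 0.76 Å at the product end of the path. The saddle point carries a single imaginary frequency of 1948i cm-1.

How far have the bonds come in terms of bond order? Throughout, bond orders are Wiberg bond orders in the IAO basis and charges are IAO charges. C3-H3 stands at 59% of its change in bond order at the transition state, and O7-H7 stands at 84% of its change in bond order. H3-H7 stands at 30% of its change in bond order. On average the three forming and breaking bonds stand at 58% of their change in bond order. On the place of the saddle point along the path, the blind forecast that the transition state would be late does not hold: this is a central transition state.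

What remains is the height. As a convention, energies are given in electronic energy at B3LYP-D3(BJ)/def2-SVP in the gas phase, unless something else is named, and a barrier is counted from the minimum at the reactant end of the path. The step from the diol to the ketone and the hydrogen molecule has a reaction energy of 35.3 kcal/mol in electronic energy between the minima at the two ends of the path at B3LYP-D3(BJ)/def2-SVP in the gas phase. The climb to the four-membered saddle point comes out as a barrier of 91.9 kcal/mol in electronic energy above the minimum at the reactant end of the path at B3LYP-D3(BJ)/def2-SVP in the gas phase. Set against that number, the blind forecast of 86.0 kcal/mol for the barrier in electronic energy above the minimum at the reactant end of the path at B3LYP-D3(BJ)/def2-SVP in the gas phase lies 5.9 kcal/mol under the calculated value.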